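Start with the bonds that have to be made and broken in `COC(=O)[C:6](=[CH2:5])/[CH:3]=[CH:4]/COC/[CH:1]=[CH:8]/F>>COC(=O)[C:6]1=[CH:3][C@@H:4]2COC[C@H:1]2[C@H:8](F)[CH2:5]1`: C5-C8 and C4-C1 are the two to make, and the double bonds C5-C6, C3-C4 and C8-C1 each have to give way to a single bond. As drawn, from left to right, this step is an intramolecular Diels-Alder reaction.

What do you have in the reactant? Read it from the ester end. C6 carries the methyl ester group and a double bond to C5, a methylene end. C6 is also joined by a single bond to C3, and C3 carries a double bond to C4, so you have four carbons in a row, C5, C6, C3 and C4, with two double bonds among them. Across the C3-C4 double bond, C6 and the chain on C4 stand trans. That chain runs from C4 through a methylene, an oxygen and a second methylene to C1, a link of three atoms. C1 carries a double bond to C8, and C8 bears a fluorine atom and one hydrogen. The chain and the fluorine stand trans across that double bond.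

Which atoms meet? C5 bonds to C8, the carbon with the fluorine, and C4 bonds to C1, the carbon with the chain. And C6-C3? It rises to a double bond.

What is new in the product? A six-membered carbon ring closes through C5-C8 and C4-C1, and C4-C1 also closes a five-membered ring holding the oxygen, so the two rings share that bond. C4, C1 and C8 are now three stereocentres, each drawn with a defined configuration.

Electronic energies in the gas phase, barriers from the reactant at its lowest located minimum; both levels on geometries from B3LYP-D3(BJ)/def2-SVP. At B3LYP-D3(BJ)/def2-SVP this step's barrier is 23.6 kcal/mol, at B3LYP-D3(BJ)/def2-TZVP 25.4 kcal/mol: a move by +1.8 kcal/mol. Eight of ten of the 329 steps of its class computed alike show a move between +1.6 kcal/mol and +4.2 kcal/mol, with a median of +2.9 kcal/mol: this step lies inside that span. The barrier at B3LYP-D3(BJ)/def2-SVP with the class's median added came within 1.3 kcal/mol of the barrier at B3LYP-D3(BJ)/def2-TZVP in eight of ten or more of these steps: allow for as much on a next step of the class. This step's own sum, 26.5 kcal/mol, misses its barrier at B3LYP-D3(BJ)/def2-TZVP by 1.1 kcal/mol: within the allowance.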